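Let us look at what sits on the reacting atoms in `C[CH:5]=[N+:4]=[N-:6].CS(=O)(=O)/[CH:8]=[CH:1]/C>>CS(=O)(=O)[C@H:8]1[N:6]=[N:4][C@H:5](C)[C@@H:1]1C`. C5 carries a methyl group and is bonded to N4, and N4 is bonded to the terminal N6. C8 carries the methyl sulfone group, C1 carries a methyl group, and the two carbons are joined by a double bond. C5-C1 and N6-C8 form, and a five-membered ring closes through C5, N4, N6, C8 and C1.

As drawn, from left to right, this step is a 1,3-dipolar cycloaddition of a diazo compound to an alkene.

Before we write any energy on the board, we can ask what the structures alone suggested to somebody who saw no calculation. The forecaster reasoned that the sulfonyl group on C8 would lower the acceptor orbital of the alkene and speed the addition. The forecaster thought the methyl groups on C1 and C5 would raise the barrier somewhat. The forecaster reasoned that the step should release energy because two sigma bonds would replace two pi bonds. It thought that the five-membered ring and the weak nitrogen-nitrogen pi bond kept in the azo unit would temper that gain.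

Now we need a convention for the board: the level is ωB97M-V/def2-TZVP//B3LYP-D3(BJ)/def2-SVP in the gas phase, the energies are given in electronic energy and a barrier is counted from the separated molecules, unless something else is named. Our starting number is a barrier of 10.5 kcal/mol at ωB97M-V/def2-TZVP//B3LYP-D3(BJ)/def2-SVP in the gas phase, in electronic energy, above the separated molecules. The blind forecast of 14.0 kcal/mol for the barrier in electronic energy above the separated molecules at ωB97M-V/def2-TZVP//B3LYP-D3(BJ)/def2-SVP in the gas phase was 3.5 kcal/mol too high.

We keep the same saddle point and walk through the other kinds of energy. First comes a barrier of 12.3 kcal/mol at ωB97M-V/def2-TZVP//B3LYP-D3(BJ)/def2-SVP in the gas phase, in electronic energy with zero-point energy, above the separated molecules. The enthalpy of activation is the heat content of the saddle point minus that of the starting molecules, taken at constant pressure with zero-point and thermal energy included. Here we write down a barrier of 11.4 kcal/mol at ωB97M-V/def2-TZVP//B3LYP-D3(BJ)/def2-SVP in the gas phase, in enthalpy, above the separated molecules. The next stop on our walk is a barrier of 25.5 kcal/mol at ωB97M-V/def2-TZVP//B3LYP-D3(BJ)/def2-SVP in the gas phase, in free energy (harmonic, 1 atm), above the separated molecules. Our treatment of the low modes then brings us to a barrier of 26.0 kcal/mol at ωB97M-V/def2-TZVP//B3LYP-D3(BJ)/def2-SVP in the gas phase, in free energy (low modes after Grimme, 1 atm), above the separated molecules. A change of standard state gives us a barrier of 23.6 kcal/mol at ωB97M-V/def2-TZVP//B3LYP-D3(BJ)/def2-SVP in the gas phase, in free energy (harmonic, 1 M), above the separated molecules. With both changes in place we arrive at a barrier of 24.1 kcal/mol at ωB97M-V/def2-TZVP//B3LYP-D3(BJ)/def2-SVP in the gas phase, in free energy (low modes after Grimme, 1 M), above the separated molecules.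

Now we ask where the count starts. A second starting point gives us a barrier of 16.2 kcal/mol at ωB97M-V/def2-TZVP//B3LYP-D3(BJ)/def2-SVP in the gas phase, in electronic energy, above the complex of the two partners. The same zero gives us a barrier of 19.4 kcal/mol at ωB97M-V/def2-TZVP//B3LYP-D3(BJ)/def2-SVP in the gas phase, in free energy (low modes after Grimme, 1 M), above the complex of the two partners. Counted from the complex of the two partners the barrier in electronic energy at B3LYP-D3(BJ)/def2-SVP in the gas phase is 8.6 kcal/mol higher than counted from the separated molecules. The depth of the complex is no sharp number here: in a double-zeta basis close partners borrow each other's basis functions, and that lowers both the complex and the transition state by a few kcal/mol against the separated molecules.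

Now, where does the step lead? We write down a reaction energy of -41.0 kcal/mol at ωB97M-V/def2-TZVP//B3LYP-D3(BJ)/def2-SVP in the gas phase, in electronic energy, between the separate, relaxed molecules of the two sides. The path has a reaction energy of -35.3 kcal/mol at ωB97M-V/def2-TZVP//B3LYP-D3(BJ)/def2-SVP in the gas phase, in electronic energy, between the minima at the two ends of the path. The geometry level has a reaction energy of -28.7 kcal/mol at B3LYP-D3(BJ)/def2-SVP in the gas phase, in electronic energy, between the minima at the two ends of the path. The blind forecast of -36.0 kcal/mol for the reaction energy in electronic energy between the separate, relaxed molecules of the two sides at ωB97M-V/def2-TZVP//B3LYP-D3(BJ)/def2-SVP in the gas phase was 5.0 kcal/mol too high.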